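Take nothing on trust and begin at the reactant end of the path, with the atoms as they are drawn. The step reads `C[N:4]=[N+:5]=[N-:1].Brc1ccc(C[C:9]#[CH:6])cc1>>C[n:4]1[n:5][n:1][cH:6][c:9]1Cc1ccc(Br)cc1`. As drawn, from left to right, this step is a 1,3-dipolar cycloaddition of an azide to an alkyne. The labels deserve a careful check. In the azide `C[N:4]=[N+:5]=[N-:1]` the methyl group stands on N4, N5 is the middle nitrogen, and N1 is the terminal nitrogen. N4-N5 and N5-N1 are both drawn as double bonds. In the alkyne `[CH:6]#[C:9]Cc1ccc(Br)cc1` C6 is the terminal carbon, the one that carries hydrogen, and C9 is the inner carbon, joined to a methylene group that leads on to the bromophenyl ring. C9-C6 is drawn as a triple bond.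

Now the other side: `C[n:4]1[n:5][n:1][cH:6][c:9]1Cc1ccc(Br)cc1`. Walk round its ring: N4, N5, N1, C6, C9, and back to N4. That makes five atoms, all of them from the two molecules on the left. The methyl group is still on N4 and the methylene group is still on C9. Nothing changes at the bromine or the benzene ring in the drawing. Two bonds form to close the new ring, N4-C9 and N1-C6, and neither is present on the left. The drawing pairs the ends this way: the nitrogen with the methyl group meets the inner carbon, and the terminal nitrogen meets the terminal carbon.

Those are the drawn facts. The rest has to come from the calculation, and a sceptic asks first on what terms. What follows is electronic energy at B3LYP-D3(BJ)/def2-SVP in the gas phase, with each barrier counted from the complex of the two partners, wherever nothing else is named. The bond orders are of Wiberg's kind, in the IAO basis.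

How far apart do N4 and C9 stand, and N1 and C6, at the reactant side of the stretch? At 2% of the stretch of the path in which the bonds change, the electronic energy at B3LYP-D3(BJ)/def2-SVP in the gas phase is 12.1 kcal/mol above the complex of the two partners, with N4-C9 at 2.49 Å (bond order 0.07), N1-C6 at 2.48 Å (0.08).

How high is the climb that N4, C9, N1 and C6 have to make? The calculation gives a barrier that comes to 19.3 kcal/mol in electronic energy above the complex of the two partners at B3LYP-D3(BJ)/def2-SVP in the gas phase. A second opinion on the same height comes as a barrier that comes to 24.0 kcal/mol in electronic energy above the complex of the two partners at ωB97M-V/def2-TZVP//B3LYP-D3(BJ)/def2-SVP in the gas phase.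

Where on the way does the transition state lie? The transition state comes at 30% of the stretch of the path in which the bonds change. And how far have the two forming bonds got in their change there? At the transition state the two forming bonds stand, on average, at 22% of their change in bond order; under 40% counts as early and over 60% as late, so it is early; the per cent of the stretch measures something else, the place on the way. Along the path the bonds change in one stage.

What do N4-C9 and N1-C6 look like on the product side of the saddle point? At 76% of the stretch of the path in which the bonds change, the electronic energy at B3LYP-D3(BJ)/def2-SVP in the gas phase is 22.4 kcal/mol below the complex of the two partners, with N4-C9 at 1.76 Å (bond order 0.87), N1-C6 at 1.56 Å (1.06). From the point at 76% of that stretch the energy has 46.9 kcal/mol yet to fall to the minimum at the product end of the path. The step comes with a reaction energy of -69.3 kcal/mol in electronic energy between the minima at the two ends of the path at B3LYP-D3(BJ)/def2-SVP in the gas phase.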